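The bonds to be made and broken are read from `CC(=O)[N-:4]/[N+:5](C)=[N:7]/C.C1CC1[CH:9]=[CH2:6]>>CC(=O)[N:4]1[N:5](C)[N:7](C)[CH2:6][C@@H:9]1C1CC1`. N7-C6 and N4-C9 form, two new bonds, and none is drawn as breaking outright. N7-N5 drops to a single bond, and C6-C9 drops to a single bond. As drawn, from left to right, this step is a 1,3-dipolar cycloaddition of an azimine to an alkene.

In `C/[N:7]=[N+:5](\C)[N-:4]C(C)=O` a chain of three nitrogens runs from N4, which carries the acetyl group and a formal negative charge, through N5, which carries a methyl group and a formal positive charge, to N7, which carries the other methyl group. In `[CH2:6]=[CH:9]C1CC1` the double bond joins the terminal methylene carbon C6 to C9, and C9 bears the cyclopropyl group. The two new bonds close a five-membered ring of N4, N5, N7, C6 and C9 in `CC(=O)[N:4]1[C@@H:9](C2CC2)[CH2:6][N:7](C)[N:5]1C`, and the cyclopropyl ring stays on C9.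

The saddle point of this step has the endo shape. It and the minima on both sides were optimised at B3LYP-D3(BJ)/def2-SVP in the gas phase, and every other level here is a single point on those geometries. How high is the barrier at the geometry's own level? What does each other level make of the same structures? And what of the energy of the step as a whole?

Barriers are counted from the separated molecules; unless something else is named they are given in electronic energy, in the gas phase, at B3LYP-D3(BJ)/def2-SVP. The shifts come first, each counted from the geometry's own level. Two of the other levels share one basis set, and they are the place to start. In electronic energy in the gas phase, the change from B3LYP-D3(BJ)/def2-SVP to B3LYP/6-31G(d)//B3LYP-D3(BJ)/def2-SVP raises the barrier, counted from the separated molecules, by 10.1 kcal/mol. The second of that pair carries a dispersion term in its name, as the geometry's own level does. In electronic energy in the gas phase, the change from B3LYP-D3(BJ)/def2-SVP to B3LYP-D3(BJ)/6-31G(d)//B3LYP-D3(BJ)/def2-SVP moves the barrier, counted from the separated molecules, by 0.2 kcal/mol, which counts as about the same. Three levels remain, and they share a second basis set. In electronic energy in the gas phase, the change from B3LYP-D3(BJ)/def2-SVP to PBE0-D3(BJ)/def2-TZVP//B3LYP-D3(BJ)/def2-SVP raises the barrier, counted from the separated molecules, by 3.8 kcal/mol. The last two of the three belong to one family of functionals. For the first of that pair, in electronic energy in the gas phase, the change from B3LYP-D3(BJ)/def2-SVP to ωB97M-V/def2-TZVP//B3LYP-D3(BJ)/def2-SVP raises the barrier, counted from the separated molecules, by 7.4 kcal/mol. For the second, in electronic energy in the gas phase, the change from B3LYP-D3(BJ)/def2-SVP to ωB97X-D/def2-TZVP//B3LYP-D3(BJ)/def2-SVP raises the barrier, counted from the separated molecules, by 7.8 kcal/mol.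

Behind those shifts stand the barriers themselves, taken in the same order of levels, with the geometry's own level at the head. The barrier in electronic energy above the separated molecules in the gas phase, always with the saddle point and the minima on both sides as optimised at B3LYP-D3(BJ)/def2-SVP, comes to 5.4 kcal/mol at B3LYP-D3(BJ)/def2-SVP, 15.5 kcal/mol at B3LYP/6-31G(d), 5.3 kcal/mol at B3LYP-D3(BJ)/6-31G(d), 9.2 kcal/mol at PBE0-D3(BJ)/def2-TZVP, 12.8 kcal/mol at ωB97M-V/def2-TZVP and 13.3 kcal/mol at ωB97X-D/def2-TZVP.

Now the energy of the step as a whole, in the same order. For the geometry's own level the calculation has a reaction energy in electronic energy between the separate, relaxed molecules of the two sides at B3LYP-D3(BJ)/def2-SVP in the gas phase that comes to -51.8 kcal/mol. Of the pair that shares one basis set, the first gives a reaction energy in electronic energy between the separate, relaxed molecules of the two sides at B3LYP/6-31G(d)//B3LYP-D3(BJ)/def2-SVP in the gas phase that comes to -41.3 kcal/mol. The second of that pair gives a reaction energy in electronic energy between the separate, relaxed molecules of the two sides at B3LYP-D3(BJ)/6-31G(d)//B3LYP-D3(BJ)/def2-SVP in the gas phase that comes to -50.7 kcal/mol. Among the remaining three, the first entry is a reaction energy in electronic energy between the separate, relaxed molecules of the two sides at PBE0-D3(BJ)/def2-TZVP//B3LYP-D3(BJ)/def2-SVP in the gas phase that comes to -51.3 kcal/mol. Next comes a reaction energy in electronic energy between the separate, relaxed molecules of the two sides at ωB97M-V/def2-TZVP//B3LYP-D3(BJ)/def2-SVP in the gas phase that comes to -53.5 kcal/mol. The series closes with a reaction energy in electronic energy between the separate, relaxed molecules of the two sides at ωB97X-D/def2-TZVP//B3LYP-D3(BJ)/def2-SVP in the gas phase that comes to -51.5 kcal/mol.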